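`[CH:1]#[N+:2][S-:9].[CH:5]#[CH:7]>>[cH:1]1[n:2][s:9][cH:7][cH:5]1`

`COc1ccc([C:1]#[N+:2][S-:9])cc1.[CH:5]#[CH:7]>>COc1ccc(-[c:1]2[n:2][s:9][cH:7][cH:5]2)cc1`

As drawn, from left to right, either reaction is a 1,3-dipolar cycloaddition of a nitrile sulfide to an alkyne.

The single difference between the two drawings sits on C1: the hydrogen member has a hydrogen atom there, and the 4-methoxyphenyl member has a 4-methoxyphenyl group, a benzene ring joined to C1 through one ring carbon, with a methoxy group on the ring carbon opposite. That group stands directly on an atom that gains a bond. In both members one molecule is a nitrile sulfide, a chain of three atoms: C1 is triple-bonded to N2, which bears the formal positive charge, and N2 is singly bonded to S9, which bears the formal negative charge. The other molecule is ethyne in both, its two carbons C5 and C7 joined by a triple bond, with one hydrogen on each. Two bonds form, C1-C5 and S9-C7, and none breaks. C1-N2, a triple bond in the nitrile sulfide, drops to a double bond in the ring, and C5-C7 drops to a double bond as well. The ring has five atoms, C1, N2, S9, C7 and C5, and it is an isothiazole: the parent ring from the hydrogen member, and the same ring with the 4-methoxyphenyl group on C1 from the 4-methoxyphenyl member.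

Two barriers that lie 1.0 kcal/mol or less apart count as too close to call; electronic energy and the level B3LYP-D3(BJ)/def2-SVP hold for every barrier here; each structure is the one optimised in the gas phase, and the solvent model is laid on it by a single point; the zero of both barriers is the separated molecules.

In the gas phase, the hydrogen member has a barrier of 5.6 kcal/mol and the 4-methoxyphenyl member one of 6.7 kcal/mol: the two lie 1.1 kcal/mol apart, and the hydrogen member has the lower barrier.

The barriers in a conductor-like polarizable continuum model of acetonitrile are 8.1 kcal/mol for the hydrogen member and 9.4 kcal/mol for the 4-methoxyphenyl member: the hydrogen member has the lower one, by 1.3 kcal/mol.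

From the gas phase to the conductor-like model of acetonitrile the hydrogen member's barrier moves by +2.5 kcal/mol and the 4-methoxyphenyl member's by +2.7 kcal/mol; the 4-methoxyphenyl member's barrier less the hydrogen member's makes a gap of +1.1 kcal/mol before the change and of +1.3 kcal/mol after, a move of 0.2 kcal/mol.

Across 312 counted pairs of 247 reactions in this class, a barrier's move has a median size of 2.4 kcal/mol, a gap's move one of 0.2 kcal/mol, and eight of ten gaps move by no more than 0.6 kcal/mol; of the 99 pairs whose gap is called in the gas phase, the order is kept in the conductor-like model of acetonitrile by 75, turned round by none and too close to call for 24; this pair is among those counted.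

When a further pair of the class is taken up, the gap in the gas phase carries over to the conductor-like model of acetonitrile as it is, within 0.6 kcal/mol in eight cases of ten; against a gap's 0.2 kcal/mol, a barrier's own median move is 2.4 kcal/mol: twice as much or more; what is counted is how the change of medium carries through a pair, not the error of the continuum model.

This pair's gap moves by 0.2 kcal/mol, within the 0.6 kcal/mol that eight of ten keep; the hydrogen member has the lower barrier in the gas phase and in the conductor-like model of acetonitrile alike: the order holds.

How often such an estimate holds was counted on some computed cases of the class; for further cases it may hold less often.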